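In `C[C:8](/[CH:7]=[CH:5]/c1ccccc1)=[N+:3]=[N-:9]>>C[C:8]1=[CH:7][C@H:5](c2ccccc2)[N:9]=[N:3]1` the one bond drawn as new is C5-N9, and it closes the ring. No bond is drawn as broken, yet the drawing moves others: C5-C7 drops to a single bond, C7-C8 rises to a double bond, and C8-N3 drops to a single bond. The reactant carries a formal positive charge on N3 and a formal negative charge on N9, and the product carries neither. The methyl group stands on C8 and the phenyl group on C5, and the open chain ends as a five-membered ring. As drawn, from left to right, this step is a 1,5-electrocyclisation of a vinyldiazo compound to a 3H-pyrazole.

How high is the saddle point on the way to this ring, and what does that height refer to? Does the answer move with the kind of energy, with the level, with the surroundings? The level is ωB97M-V/def2-TZVP//B3LYP-D3(BJ)/def2-SVP in the gas phase, the energies are given in electronic energy and a barrier is counted from the minimum at the reactant end of the path, unless something else is named. On those terms the ring closure faces a barrier of 22.4 kcal/mol above the minimum at the reactant end of the path, in electronic energy at ωB97M-V/def2-TZVP//B3LYP-D3(BJ)/def2-SVP in the gas phase.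

What happens when the bare electronic energy gives way to quantities with nuclear motion in them? With zero-point energy included, the closure shows a barrier of 21.5 kcal/mol above the minimum at the reactant end of the path, in electronic energy with zero-point energy at ωB97M-V/def2-TZVP//B3LYP-D3(BJ)/def2-SVP in the gas phase. Enthalpy is the next kind, and there the step has a barrier of 20.8 kcal/mol above the minimum at the reactant end of the path, in enthalpy at ωB97M-V/def2-TZVP//B3LYP-D3(BJ)/def2-SVP in the gas phase.

The free energy of activation is the difference in free energy between the saddle point and the starting minimum, the quantity that governs the rate at a given temperature. The harmonic treatment gives a barrier of 23.0 kcal/mol above the minimum at the reactant end of the path, in free energy (harmonic, 1 atm) at ωB97M-V/def2-TZVP//B3LYP-D3(BJ)/def2-SVP in the gas phase. With the low modes treated apart and the standard state changed, the closure has a barrier of 22.5 kcal/mol above the minimum at the reactant end of the path, in free energy (low modes after Grimme, 1 M) at ωB97M-V/def2-TZVP//B3LYP-D3(BJ)/def2-SVP in the gas phase.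

What do other levels make of the very same structures? Keeping the structures of the saddle point and of the minima on both sides as B3LYP-D3(BJ)/def2-SVP gave them, the barrier in electronic energy above the minimum at the reactant end of the path in the gas phase is 22.1 kcal/mol at B3LYP-D3(BJ)/def2-SVP, 24.4 kcal/mol at M06-2X/6-311+G(d,p), 24.2 kcal/mol at M06-2X/6-31G(d), 25.6 kcal/mol at M06-2X/def2-TZVP and 22.4 kcal/mol at ωB97M-V/def2-TZVP.

How far does one of these stand from the level that produced the geometries? Taking the last of the shifts in view, set against B3LYP-D3(BJ)/def2-SVP, M06-2X/def2-TZVP//B3LYP-D3(BJ)/def2-SVP raises the barrier, counted from the minimum at the reactant end of the path, by 3.5 kcal/mol; both barriers are in electronic energy in the gas phase.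

Does a continuum around the molecule move the saddle point? Two solvents remain. For the one, at B3LYP-D3(BJ)/def2-SVP, in electronic energy, the SMD (solvation model based on density) continuum model of acetonitrile in place of the gas phase moves the barrier, counted from the minimum at the reactant end of the path, by 0.5 kcal/mol: the two values count as about the same. Turning to the other solvent, at B3LYP-D3(BJ)/def2-SVP, in electronic energy, the SMD (solvation model based on density) continuum model of toluene in place of the gas phase moves the barrier, counted from the minimum at the reactant end of the path, by 0.2 kcal/mol: the two values count as about the same.

Where does the step lead? The closure has a -13.3 kcal/mol reaction energy between the minima at the two ends of the path, in electronic energy at ωB97M-V/def2-TZVP//B3LYP-D3(BJ)/def2-SVP in the gas phase. The step also shows a -3.0 kcal/mol reaction energy between the minima at the two ends of the path, in electronic energy at B3LYP-D3(BJ)/def2-SVP in the gas phase.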